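Follow the step `COC(=O)[C:4]1=[C:1](c2ncco2)[C@H:9]2CC[C@@H:5]1[C:2]2=[O:7]>>COC(=O)[C:4]1=[CH:5]CC[CH:9]=[C:1]1c1ncco1.[C-:2]#[O+:7]` along its path and state where the transition state lies and how high its barrier is.

The reactant, `COC(=O)[C:4]1=[C:1](c2ncco2)[C@H:9]2CC[C@@H:5]1[C:2]2=[O:7]`, carries its groups on a carbon-carbon double bond: C4 bears the methyl ester group and C1 bears a five-membered ring that holds one nitrogen and one oxygen. Next to these two stand the bridgehead carbons: C5 is bonded to C4, and C9 is bonded to C1. Each of C5 and C9 bears one hydrogen and is bonded to C2, the carbonyl carbon, which bears O7. Two methylene groups link C5 to C9. The skeleton is a six-membered carbon ring spanned by a one-carbon carbonyl bridge.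

On the right stand the diene `COC(=O)[C:4]1=[CH:5]CC[CH:9]=[C:1]1c1ncco1` and carbon monoxide `[C-:2]#[O+:7]`. In the diene, C4 and C1 bear the same groups as in the reactant, the two methylene groups remain between C5 and C9, and C2 and O7 are gone from the ring. The double bonds of the diene are C4-C5 and C9-C1, and C1-C4 joins them. Read from the drawings, C9-C2 and C5-C2 break. C9-C1 rises to a double bond, C4-C5 rises to a double bond, C2-O7 rises to a triple bond, and C1-C4 drops to a single bond. As drawn, from left to right, this step is a cheletropic loss of carbon monoxide from a cyclic ketone to a diene.

The answer follows the path from the reactant end to the product end, with its eye on C2. Unless the sentence names something else, read every energy as electronic energy at B3LYP-D3(BJ)/def2-SVP in the gas phase and every barrier as measured from the minimum at the reactant end of the path. The bond orders are of Wiberg's kind, in the IAO basis and the charges are IAO charges.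

C2 is the atom to watch, with its bonds to C9 and C5: 4% into the stretch of the path in which the bonds change, the electronic energy at B3LYP-D3(BJ)/def2-SVP in the gas phase stands at 9.6 kcal/mol above the minimum at the reactant end of the path; C9-C2 is 1.66 Å long (bond order 0.83), C5-C2 is 1.62 Å long (0.86). The path runs in one stage.

Where in the stretch does the transition state lie? 50% of the stretch of the path in which the bonds change lies before the transition state. The two breaking bonds have made 58% of their change in bond order at the transition state, on average: by that measure (under 40% early, over 60% late) it is central; where it lies on the way, in per cent of the stretch, is another measure.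

How high is the barrier there? The calculation finds a 34.4 kcal/mol barrier at B3LYP-D3(BJ)/def2-SVP in the gas phase, in electronic energy, above the minimum at the reactant end of the path. Beside it stands a 36.3 kcal/mol barrier at ωB97M-V/def2-TZVP//B3LYP-D3(BJ)/def2-SVP in the gas phase, in electronic energy, above the minimum at the reactant end of the path.

Back at C2 and its bonds to C9 and C5, 99% into the stretch of the path in which the bonds change, the electronic energy at B3LYP-D3(BJ)/def2-SVP in the gas phase stands at 20.3 kcal/mol above the minimum at the reactant end of the path; C9-C2 is 2.65 Å long (bond order 0.05), C5-C2 is 2.63 Å long (0.05). The point at 99% of that stretch is not the path's end: its energy stands 12.8 kcal/mol above the minimum at the product end of the path. The step has a reaction energy of 7.5 kcal/mol at B3LYP-D3(BJ)/def2-SVP in the gas phase, in electronic energy, between the minima at the two ends of the path.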